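Let us begin at the drawing: `c1c(NC(=O)OC)c(Cl)cc(c1)N(C[C:1]#[CH:9])Cc1ccc(cc1)F.[N:8](=[N+:3]=[N-:2])c1ccc(cc1)OC>>c1c(ccc(c1)OC)-[n:8]1[n:3][n:2][c:1](CN(Cc2ccc(F)cc2)c2ccc(c(c2)Cl)NC(OC)=O)[cH:9]1`. As drawn, the step is a cycloaddition of an azide to a terminal alkyne that gives the 1,4-triazole. The forecaster had the drawings, the bonds that change, the method and the questions, but no number.

The forecaster thought of distortion: the alkyne would have to bend, the azide would have to lose its linearity, and this should be the main cost. The forecaster judged the alkyne essentially unactivated. The forecaster reasoned that the amine nitrogen on the propargylic carbon would exert only a mild inductive pull because its lone pair should be tied up with the aryl ring. The forecaster expected the para-methoxy group to make the azide slightly richer in electrons, and it thought this would change the barrier little. The forecaster concluded that the barrier should lie close to that of simple azide and alkyne pairs. It reasoned that contact between the large aromatic partners would be partly lost at the saddle point, which should add some height.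

Now let us look at the atoms on the board. On the left stand the substrate with its terminal alkyne, C1 and C9, and the anisyl azide, whose N8 carries the aromatic ring. Two bonds form, C9-N8 and C1-N2. The forecaster assumed that N8 would close faster than N2. The forecaster reasoned that N8 should attack the terminal carbon C9 and make a short contact. The forecaster expected N2 to approach the substituted carbon C1, and it thought the polarisation of the alkyne would keep that contact longer.

Now we turn to the calculation. A neural network potential named OrbMol v2 yielded structures and energies. The potential was fitted to ωB97M-V with def2-TZVPD. A small network trained on related steps at the potential's target DFT level corrected both geometries and energies. Values are gas-phase electronic energy, counted from the two partners' complex.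

For the step as a whole we write down a reaction energy that comes to -69.0 kcal/mol, between the two end minima. How high is the saddle point? The calculation gives a 25.4 kcal/mol barrier; the blind forecast of 21.0 kcal/mol for the barrier was 4.4 kcal/mol too low. Only one starting arrangement and conformer of the partners was followed.

Next we look at the bonds in that one picture. The charges and the Wiberg bond orders come from GFN2-xTB. The two new bonds appear as C9-N8 with a bond order of 0.24 at the transition state and C1-N2 with a bond order of 0.26. Within the alkyne and the azide we read C9-C1 with a bond order of 2.59, N8-N3 with a bond order of 1.45 and N3-N2 with a bond order of 2.06.

We can also ask about charge between the partners. The substrate has given up electron density at the transition state, and the anisyl azide has taken up electron density at the saddle point.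

Last come the distances. For reference, the optimised product has C9-N8 measuring 1.35 Å at the end of the path and a C1-N2 distance of 1.36 Å at the path's product end. Now the other picture: the calculation places a C9-N8 distance of 2.15 Å at the saddle; the forecast of 2.10 Å for C9-N8 ended up 0.05 Å too short. The other new bond shows C1-N2 of length 2.14 Å in the transition state; the guess of 2.24 Å for C1-N2 ended up 0.10 Å too long.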